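One bond has to be made in `N#CCC1CC[C:5](=[O+:6][O-:7])CC1>>N#CCC1CC[C:5]2(CC1)[O:6][O:7]2`, C5-O7, and the double bond C5-O6 drops to a single bond. As drawn, from left to right, this step is a closure of a carbonyl oxide to a dioxirane. The reactant `N#CCC1CC[C:5](=[O+:6][O-:7])CC1` is built on a six-membered carbon ring in which C5 is one ring member, flanked by two ring methylene groups and bearing no hydrogen. The ring carbon opposite C5 carries a cyanomethyl group and one hydrogen. Outside the ring, C5 holds O6 by its double bond, and O6 carries a formal positive charge. O6 is joined by a single bond to the terminal atom O7, which carries a formal negative charge and has no other partner. C5, O6 and O7 form an open chain, and the two formal charges stand on neighbouring oxygens of a neutral molecule. The product `N#CCC1CC[C:5]2(CC1)[O:6][O:7]2` holds a new three-membered ring of C5, O6 and O7, closed by the new bond C5-O7, with no formal charge on either oxygen. C5 is now a spiro centre shared by the two rings, bearing two oxygens and two ring methylene groups. The geometries come from B3LYP-D3(BJ)/def2-SVP; the barriers, electronic energies in the gas phase, count from the reactant at its lowest located minimum. The barrier of this step: 22.3 kcal/mol at B3LYP/def2-SVP; 21.6 kcal/mol at B3LYP-D3(BJ)/def2-SVP; the move, -0.7 kcal/mol. That move has a median of 0.0 kcal/mol in its class (32 steps computed alike) and runs from -0.9 kcal/mol to +0.3 kcal/mol in eight of ten: this step lies inside that span. At 0.0 kcal/mol the class's median move adds little, so the allowance matters most; take the barrier at B3LYP/def2-SVP of a next step computed alike and add the median of its class; the barrier at B3LYP-D3(BJ)/def2-SVP should lie within 0.9 kcal/mol of that: among the steps counted the allowance covered eight of ten or more. With nothing added this step's barriers at B3LYP/def2-SVP and at B3LYP-D3(BJ)/def2-SVP lie 0.7 kcal/mol apart; the median puts the sum at 22.3 kcal/mol, a distance of 0.7 kcal/mol: within the allowance. This step does not belong to the 32 steps counted.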